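The bonds to be made and broken can be read off the labels in `O=[S@:5]1[CH2:6][CH:4]=[CH:9][C@@H:2](c2ccc(C(F)(F)F)cc2)[O:7]1>>O=[S:5]=[O:7].FC(F)(F)c1ccc(/[CH:2]=[CH:9]/[CH:4]=[CH2:6])cc1`.

As drawn, from left to right, this step is a retro-hetero-Diels-Alder loss of sulfur dioxide from a sultine to a diene.

What does the reactant look like? It is a six-membered ring whose members run S5, C6, C4, C9, C2, O7 and back to S5. The ring holds one carbon-carbon double bond, C4-C9, and one sulfur-oxygen link in the ring, O7-S5. Outside the ring, S5 carries a doubly bonded oxygen atom, which has no label because none of its bonds is counted as changing.

Which bonds are lost? C6-S5 breaks and C2-O7 breaks. These two cuts open the ring at two places and divide its six members into two sets: S5 and O7 in one molecule, and the four carbon atoms C6, C4, C9 and C2 in the other.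

Which bonds are made? No new pair of atoms becomes bonded. The new bonding appears between atoms that are already neighbours. C6-C4 rises to a double bond, and C9-C2 rises to a double bond. C4-C9 drops to a single bond. O7-S5 rises to a double bond, which gives sulfur dioxide, with S5 between O7 and the unlabelled oxygen atom.

What sits on the reacting atoms? C6 is a methylene carbon, bonded to S5 and C4 in the reactant, and it becomes the open methylene end of the diene. C4 and C9 each carry one hydrogen atom. C2 carries one hydrogen atom and a phenyl ring, and that phenyl ring bears a trifluoromethyl group para to the ring carbon joined to C2. O7 carries nothing beyond its bonds to C2 and S5. In the diene, the phenyl ring stays on C2, and the C9-C2 double bond is drawn trans.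

What shape do the reacting atoms take on the way? The transition state is endo, and at the saddle point the reacting atoms form a ring of six atoms.

A bond's progress is the share made of its change in Wiberg bond order from end to end of the path; the energies, electronic, in the gas phase, at B3LYP-D3(BJ)/def2-SVP, count from the minimum at the reactant end of the path.

16.9 kcal/mol up to the saddle point, +4.4 kcal/mol from end to end of the path.

The saddle point in numbers: C6-S5 2.20 Å (bond order 0.47) and C2-O7 1.96 Å (bond order 0.41).

52%: so far, on the mean, the two breaking bonds have come at the saddle point; over 63 steps of the class, computed alike, the median is 56%, and the middle eight tenths run from 52% to 57%: this step lies at the lower edge of that span, within a point of its end.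

Cut in two at their median reaction energy, +7.4 kcal/mol, these steps part so: the less uphill half has its saddle points at a median of 54%, the other half at 56%: in this class the bonds have come less far at the saddle points of the less uphill steps; this step is of the less uphill half.

Beside two other classes computed alike, from the most downhill on, each with its median reaction energy and the median of how far the bonds have come at its saddle points: 524 steps of the kind a 1,3-dipolar cycloaddition of a sulfine (a thiocarbonyl oxide) to an alkyne: -57.1 kcal/mol, 30%; 33 steps of the kind a four-centre beta-elimination of a 2-substituted ethylsilane: -6.3 kcal/mol, 54%; this step's own class, 63 steps: +7.4 kcal/mol, 56%.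

Eight of ten or more of the steps of this step's class keep within 4 points of its median; allow for as much on a next step of the class; less far the less uphill that next step is. At the more reliable ωB97M-V/def2-TZVP the median reaction energy for the 1,3-dipolar cycloaddition of a sulfine to an alkyne would be about -49 kcal/mol in place of -57.1 kcal/mol.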